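A: How much of the new bond exists at the transition state of this step?

B: Draw the step first.

A: `C/[N:3]=[CH:2]/[N-:5][N+:4]#[C:7]c1ccoc1>>C[n:3]1[cH:2][n:5][n:4][c:7]1-c1ccoc1`

B: Read the left side for me.

A: It is an open chain. A methyl group sits on N3, N3 is drawn double to C2, and C2 is drawn single to N5. N5 carries the formal minus charge and N4 the formal plus charge, N4 is drawn triple to C7, and C7 bears the furan ring. The right side holds a new five-membered ring, still joined to the furan ring.

A: The step drawn here, read from left to right, is a ring closure of an N-imidoyl nitrile imine to a 4H-1,2,4-triazole.

B: Which bonds have to change?

A: In the drawing, C7-N3 forms and no bond breaks. The methyl-bearing nitrogen and the furan-bearing carbon are the two ends of that new bond.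

B: How long is C7-N3 at the transition state, and how does that compare with its final length?

A: The optimised structure has a C7-N3 distance of 2.46 Å at the transition state, against a C7-N3 distance of 1.38 Å at the product end of the path.

B: How far has the bond come in electronic terms?

A: The bond orders are of Wiberg's kind, in the IAO basis and the charges are IAO charges, at B3LYP-D3(BJ)/def2-SVP. The saddle structure has a C7-N3 bond order of 0.19 at the transition state, and C7-N3 has made 12% of its change in bond order. The saddle point is early.

B: What about the chain bonds that link the two ends?

A: The same structure has an N5-C2 bond order of 1.20 at the transition state, a C2-N3 bond order of 1.72 and a C7-N4 bond order of 2.22.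

B: Does charge pass from N3 to C7 as the two ends meet?

A: C7 carries a charge of 0.08 e on C7 at the reactant end of the path, then a charge of 0.15 e on C7 at the transition state. N3 carries a charge of -0.35 e on N3 at the reactant end of the path, then a charge of -0.34 e on N3 at the transition state.

B: Is there an intermediate on the way to the ring?

A: The path runs in one stage.

B: How high is the climb, and where does the step end?

A: Energies are given in electronic energy at B3LYP-D3(BJ)/def2-TZVP//B3LYP-D3(BJ)/def2-SVP in the gas phase and a barrier is counted from the minimum at the reactant end of the path, unless something else is named. The calculation puts the climb at a barrier of 6.3 kcal/mol in electronic energy above the minimum at the reactant end of the path at B3LYP-D3(BJ)/def2-TZVP//B3LYP-D3(BJ)/def2-SVP in the gas phase. The ring closure ends with a -52.4 kcal/mol reaction energy in electronic energy between the minima at the two ends of the path at B3LYP-D3(BJ)/def2-TZVP//B3LYP-D3(BJ)/def2-SVP in the gas phase. On the same geometries the more reliable ωB97M-V/def2-TZVP gives this step a reaction energy of -62.4 kcal/mol.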